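I start with the reacting atoms as drawn: `C[C:6]#[N+:9][N-:5]/[C:3](C)=[N:2]/C1OCCO1>>C[c:6]1[n:9][n:5][c:3](C)[n:2]1C1OCCO1`. C6 carries a methyl group and sits on a triple bond to N9. N9 has the formal positive charge. N5, its neighbour, has the formal negative charge. C3 is joined to N5 and carries the second methyl group. N2 is double-bonded to C3, and its other substituent is a ring carbon flanked by two oxygens. So C6 and N2 are the two ends of one open chain, running through N9, N5 and C3. One new bond is drawn, C6-N2, and it closes the chain into a ring. I count that ring in the product: five atoms, three of them nitrogen. As drawn, from left to right, this step is a ring closure of an N-imidoyl nitrile imine to a 4H-1,2,4-triazole.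

Now I set out what is open. How high does the saddle point stand above the reactant? How many numbers can that one saddle point carry? What happens to the number when I keep the structures and change the level? I fix my convention here: unless something else is named, an energy here is an electronic energy at ωB97M-V/def2-TZVP on geometries from B3LYP-D3(BJ)/def2-SVP in the gas phase, and a barrier is counted from the reactant at its lowest located minimum. The ring closure has a 3.3 kcal/mol barrier in electronic energy above the reactant at its lowest located minimum at ωB97M-V/def2-TZVP//B3LYP-D3(BJ)/def2-SVP in the gas phase.

I commit to that as my starting number. Next I hold the structures still and change the level alone. With the saddle point and the minima on both sides kept as optimised at B3LYP-D3(BJ)/def2-SVP, the barrier in electronic energy above the reactant at its lowest located minimum in the gas phase comes to 4.3 kcal/mol at B3LYP-D3(BJ)/def2-SVP, 4.9 kcal/mol at B3LYP/6-31G(d), 4.3 kcal/mol at B3LYP-D3(BJ)/def2-TZVP, 4.2 kcal/mol at ωB97X-D/def2-SVP and 3.3 kcal/mol at ωB97M-V/def2-TZVP.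

Now I take the shifts one by one, each against the level of the geometries. To begin, set against B3LYP-D3(BJ)/def2-SVP, B3LYP/6-31G(d)//B3LYP-D3(BJ)/def2-SVP moves the barrier, counted from the reactant at its lowest located minimum, by 0.6 kcal/mol, which counts as about the same, both in electronic energy in the gas phase. Next, set against B3LYP-D3(BJ)/def2-SVP, B3LYP-D3(BJ)/def2-TZVP//B3LYP-D3(BJ)/def2-SVP moves the barrier, counted from the reactant at its lowest located minimum, by 0.0 kcal/mol, which counts as about the same, both in electronic energy in the gas phase. Then, set against B3LYP-D3(BJ)/def2-SVP, ωB97X-D/def2-SVP//B3LYP-D3(BJ)/def2-SVP moves the barrier, counted from the reactant at its lowest located minimum, by 0.1 kcal/mol, which counts as about the same, both in electronic energy in the gas phase.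

That settles the climb, and I move on to the far end of the path. Where does the step lead? The ring closure has a reaction energy of -52.8 kcal/mol in electronic energy between the minima at the two ends of the path at B3LYP-D3(BJ)/def2-SVP in the gas phase. The step shows a reaction energy of -58.6 kcal/mol in electronic energy between the minima at the two ends of the path at ωB97M-V/def2-TZVP//B3LYP-D3(BJ)/def2-SVP in the gas phase.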